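`CO[C:2]1=[CH:4]C[CH:7]=[CH:8]1.N#C/[CH:1]=[CH:6]/C#N`

The bonds change in a ring of six reacting atoms at the saddle point, C1, C6, C7, C8, C2 and C4, in the reaction `CO[C:2]1=[CH:4]C[CH:7]=[CH:8]1.N#C/[CH:1]=[CH:6]/C#N>>CO[C:2]1=[CH:8][C@@H:7]2C[C@H:4]1[C@H:1](C#N)[C@H:6]2C#N`. As drawn, from left to right, this step is a Diels-Alder reaction. The diene `CO[C:2]1=[CH:4]C[CH:7]=[CH:8]1` is a methoxycyclopentadiene: a five-membered ring of C2, C4, C7, C8 and one methylene carbon, which links C4 to C7. Its double bonds are C4-C2 and C8-C7, joined by the single bond C2-C8, and C2 carries the methoxy group, so C4 and C7 are the ends of the diene. The dienophile `N#C/[CH:1]=[CH:6]/C#N` is fumaronitrile, with the double bond C1-C6; C1 and C6 each carry one hydrogen and one cyano group, and the two cyano groups stand trans across that bond. C4-C1 forms, and C7-C6 forms. C4-C2 drops to a single bond, C8-C7 drops to a single bond, and C1-C6 drops to a single bond, while C2-C8 rises to a double bond. The product `CO[C:2]1=[CH:8][C@@H:7]2C[C@H:4]1[C@H:1](C#N)[C@H:6]2C#N` is bicyclic, with the methylene carbon as a one-atom bridge between the bridgehead carbons C4 and C7, each of which now bears one hydrogen. B3LYP-D3(BJ)/def2-SVP, gas phase, for energies, geometries and harmonic frequencies alike; in this class two molecules meet at the saddle point, and both barriers count from the separated molecules. Vibrations keep half a quantum each even at absolute zero: the zero-point energy; its change on the way to the saddle point goes into the barrier. In electronic energy the barrier is 3.6 kcal/mol, with zero-point energy 5.7 kcal/mol: this step's correction comes to +2.1 kcal/mol. 3,922 steps counted for the class: a median correction of +1.7 kcal/mol, four in five between +1.3 kcal/mol and +2.1 kcal/mol; this step's correction lies at the upper end of that range. Adding 1.7 kcal/mol to the electronic barrier of each of these steps gave the one with zero-point energy to within 0.4 kcal/mol in at least four cases in five: the margin to keep. For this step the sum is 5.3 kcal/mol, the computed barrier 5.7 kcal/mol: a gap of 0.4 kcal/mol, inside the margin.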